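Let us put the two reactions on the board. We draw `C[Si](C)(C)O/[CH:8]=[CH:1]/[CH:3]=[CH2:2].FC(F)[CH:7]=[O:4]>>C[Si](C)(C)O[C@H:8]1[CH:1]=[CH:3][CH2:2][C@H:7](C(F)F)[O:4]1` and, beside it, `c1coc(/[CH:8]=[CH:1]/[CH:3]=[CH2:2])c1.FC(F)[CH:7]=[O:4]>>FC(F)[C@H:7]1[CH2:2][CH:3]=[CH:1][C@H:8](c2ccco2)[O:4]1`. In both drawings C2 is a bare methylene end of the diene, and C7 is the aldehyde carbon, carrying a difluoromethyl group. The one thing we vary sits on C8, an atom that takes on a new bond: a trimethylsiloxy group in the first drawing, a 2-furyl group in the second. C2-C7 forms, and C8-O4 forms. The new ring counts six atoms: C8, C1, C3, C2, C7 and O4. Reading across the drawing, C3-C1 rises to a double bond, while C2-C3, C1-C8 and C7-O4 each drop to a single bond.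

What should the swap at C8 do to the barrier? The forecaster reasoned that the difluoromethyl group would make the aldehyde the electrophilic partner. It expected the barrier to hang mostly on how strongly the group on C8 would push electron density into the diene. The forecaster thought the trimethylsiloxy oxygen would be a strong donor in full conjugation with the diene. The forecaster judged the 2-furyl group a partial donor that would work through its ring. It reasoned that the 2-furyl conjugation would stabilise the starting diene and be partly lost on the way to the transition state. The forecaster expected the trimethylsiloxy member to have the lower barrier, and it guessed a definite size for the gap.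

Before any energy goes on the board: the level is ωB97M-V/def2-TZVP//B3LYP-D3(BJ)/def2-SVP in the gas phase, the energies are given in electronic energy and a barrier is counted from the separated molecules, unless something else is named. The blind forecast that the trimethylsiloxy member would have the lower barrier holds: the barrier in electronic energy above the separated molecules at ωB97M-V/def2-TZVP//B3LYP-D3(BJ)/def2-SVP in the gas phase for the trimethylsiloxy member, 8.4 kcal/mol, is lower than that for the 2-furyl member, 17.1 kcal/mol. On the size of the gap, the blind forecast of 4.0 kcal/mol for the gap by which the trimethylsiloxy member would lie below the other, both barriers taken in electronic energy above the separated molecules at ωB97M-V/def2-TZVP//B3LYP-D3(BJ)/def2-SVP in the gas phase, came out 4.7 kcal/mol too small. For the one change at C8, the barrier in electronic energy above the separated molecules at ωB97M-V/def2-TZVP//B3LYP-D3(BJ)/def2-SVP in the gas phase of the trimethylsiloxy member lies 8.7 kcal/mol below that of the 2-furyl member.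

Now we look at each transition state, bond by bond. One convention comes with that: the charges are IAO charges and the bond orders are of Wiberg's kind, in the IAO basis, at B3LYP-D3(BJ)/def2-SVP. We start at C8, the atom that carries the group, and its bond to O4. The two members are about the same in the C8-O4 distance and the charge on C7, all at the transition state. Then we look across at C2-C7, where C2-C7 at the transition state of the 2-furyl member, 1.93 Å, is shorter than that bond at the transition state of the trimethylsiloxy member, 2.03 Å. Inside each member we ask how the two bonds stand against each other: C2-C7 is further along than C8-O4 at the transition state of the 2-furyl member, and at the transition state of the trimethylsiloxy member, C8-O4 is less advanced than C2-C7. As for the place on the path, the transition state is early in both members.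

The charges on the reacting atoms come next. On C8 itself, the charge on C8 at the transition state of the 2-furyl member, -0.03 e, is more negative than that at the transition state of the trimethylsiloxy member, 0.21 e. At its partner, the charge on O4 at the transition state of the 2-furyl member, -0.49 e, is more positive than that at the transition state of the trimethylsiloxy member, -0.52 e. On the methylene end, the charge on C2 at the transition state of the 2-furyl member, -0.29 e, is more positive than that at the transition state of the trimethylsiloxy member, -0.32 e.

The step ends in the ring we drew, and the reaction energy in electronic energy between the separate, relaxed molecules of the two sides at ωB97M-V/def2-TZVP//B3LYP-D3(BJ)/def2-SVP in the gas phase for the 2-furyl member, -30.6 kcal/mol, is higher than that for the trimethylsiloxy member, -39.5 kcal/mol.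

And the C2-C7 distance at the transition state, does it go along with the barrier here?

In this pair the lower barrier in electronic energy above the separated molecules at ωB97M-V/def2-TZVP//B3LYP-D3(BJ)/def2-SVP in the gas phase goes with the longer C2-C7 distance at the transition state.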